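`C[N:7]([Cl:5])[B-:6]1([c:8]2cccc(Cl)c2)OCCO1`

I start with the left side as drawn. B6 carries four groups: the aryl carbon C8, two ring oxygens and N7. The ring through boron has five atoms, boron, two oxygens and two carbons. B6 bears the formal negative charge. N7 carries a methyl group and Cl5. The aryl ring has a chlorine meta to C8.

Now the whole reaction: `C[N:7]([Cl:5])[B-:6]1([c:8]2cccc(Cl)c2)OCCO1>>C[N:7]([B:6]1OCCO1)[c:8]1cccc(Cl)c1.[Cl-:5]`.

As drawn, from left to right, this step is a shift of carbon from boron to nitrogen with loss of chloride.

I read the bonds off that. C8-N7 forms. C8-B6 breaks. N7-Cl5 breaks. On the right, boron has three neighbours and chloride stands alone.

How hard is this? I take the forecaster's line first. The forecaster reasoned that the ring would keep B6 tetracoordinate and anionic, and it thought that this would make the bond from boron to C8 a willing nucleophile. It expected the aryl ring to migrate well, but it expected the meta chlorine to blunt that aptitude slightly. The forecaster assumed that chloride would be a good leaving group helped by the polar continuum. The forecaster concluded that the barrier should stay under the range of ordinary bimolecular substitutions.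

The forecaster reasoned that a moderately strong carbon-boron bond and a weak nitrogen-chlorine bond would be traded for a strong carbon-nitrogen bond and a strengthening of the existing boron-nitrogen bond. It expected lone pair donation into the empty boron p orbital to add strength. It expected the diffuse borate charge to become a compact chloride that the continuum would stabilize well. It concluded that everything should point the same way, to a strongly downhill step.

I need a frame for the climb: unless something else is named, barriers are counted from the reactant at its lowest located minimum and given in electronic energy, in a conductor-like polarizable continuum model of tetrahydrofuran, at ωB97M-V/def2-TZVP//B3LYP-D3(BJ)/ma-def2-SVP (with p functions on hydrogen); the geometries were optimised in that medium too.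

The calculation finds a barrier that comes to 22.1 kcal/mol above the reactant at its lowest located minimum, in electronic energy at ωB97M-V/def2-TZVP//B3LYP-D3(BJ)/ma-def2-SVP (with p functions on hydrogen) in a conductor-like polarizable continuum model of tetrahydrofuran.

The blind forecast of 14.0 kcal/mol for the barrier in electronic energy above the reactant at its lowest located minimum at ωB97M-V/def2-TZVP//B3LYP-D3(BJ)/ma-def2-SVP (with p functions on hydrogen) in a conductor-like polarizable continuum model of tetrahydrofuran turned out 8.1 kcal/mol too low.

That is the bare figure. I go on through the kinds of energy, one at a time.

Zero-point energy goes in now. The step then has a barrier that comes to 21.0 kcal/mol above the reactant at its lowest located minimum, in electronic energy with zero-point energy at ωB97M-V/def2-TZVP//B3LYP-D3(BJ)/ma-def2-SVP (with p functions on hydrogen) in a conductor-like polarizable continuum model of tetrahydrofuran.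

Next I note a barrier that comes to 21.2 kcal/mol above the reactant at its lowest located minimum, in enthalpy at ωB97M-V/def2-TZVP//B3LYP-D3(BJ)/ma-def2-SVP (with p functions on hydrogen) in a conductor-like polarizable continuum model of tetrahydrofuran.

Now free energy, harmonic to begin with. I write down a barrier that comes to 20.8 kcal/mol above the reactant at its lowest located minimum, in free energy (harmonic, 1 atm) at ωB97M-V/def2-TZVP//B3LYP-D3(BJ)/ma-def2-SVP (with p functions on hydrogen) in a conductor-like polarizable continuum model of tetrahydrofuran.

The low modes come next. Treating them after Grimme places each vibration's entropy between that of a harmonic oscillator and that of a free rotor, the softer the vibration the closer to the rotor, while zero-point energy and enthalpy stay harmonic. With that treatment I record a barrier that comes to 20.8 kcal/mol above the reactant at its lowest located minimum, in free energy (low modes after Grimme, 1 atm) at ωB97M-V/def2-TZVP//B3LYP-D3(BJ)/ma-def2-SVP (with p functions on hydrogen) in a conductor-like polarizable continuum model of tetrahydrofuran.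

The standard state is the last thing to change. I commit to a barrier that comes to 20.8 kcal/mol above the reactant at its lowest located minimum, in free energy (low modes after Grimme, 1 M) at ωB97M-V/def2-TZVP//B3LYP-D3(BJ)/ma-def2-SVP (with p functions on hydrogen) in a conductor-like polarizable continuum model of tetrahydrofuran.

Where does the count start? I go back to the bare electronic energy. The path has a minimum of its own at the reactant end. That point gives a barrier that comes to 22.1 kcal/mol above the minimum at the reactant end of the path, in electronic energy at ωB97M-V/def2-TZVP//B3LYP-D3(BJ)/ma-def2-SVP (with p functions on hydrogen) in a conductor-like polarizable continuum model of tetrahydrofuran.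

Where does the step lead?

The path closes with a -64.8 kcal/mol reaction energy between the minima at the two ends of the path, in electronic energy at ωB97M-V/def2-TZVP//B3LYP-D3(BJ)/ma-def2-SVP (with p functions on hydrogen) in a conductor-like polarizable continuum model of tetrahydrofuran.

The calculation also yields a -73.6 kcal/mol reaction energy between the minima at the two ends of the path, in electronic energy at B3LYP-D3(BJ)/ma-def2-SVP (with p functions on hydrogen) in a conductor-like polarizable continuum model of tetrahydrofuran.

The step has a -60.6 kcal/mol reaction energy between the separate, relaxed molecules of the two sides, in electronic energy at ωB97M-V/def2-TZVP//B3LYP-D3(BJ)/ma-def2-SVP (with p functions on hydrogen) in a conductor-like polarizable continuum model of tetrahydrofuran.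

The blind forecast of -50.0 kcal/mol for the reaction energy in electronic energy between the separate, relaxed molecules of the two sides at ωB97M-V/def2-TZVP//B3LYP-D3(BJ)/ma-def2-SVP (with p functions on hydrogen) in a conductor-like polarizable continuum model of tetrahydrofuran turned out 10.6 kcal/mol too high.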